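Which bonds change, and at which atoms, when `C/[N:3]=[CH:9]/[O:4][C:6](=O)c1ccncc1>>C[N:3]([CH:9]=[O:4])[C:6](=O)c1ccncc1` runs from left to right, and what barrier does the calculation give for this step?

As drawn, from left to right, this step is a Mumm rearrangement.

The bond N3-C6 has to be made and the bond O4-C6 has to be broken. Alongside these two, C9-O4 rises to a double bond and C9-N3 drops to a single bond.

The reactant `C/[N:3]=[CH:9]/[O:4][C:6](=O)c1ccncc1` holds one ring, and the four labelled atoms stand in a chain attached to it. N3 carries a methyl group and is joined by a double bond to C9. C9 carries one hydrogen and is joined by a single bond to O4. O4 links C9 to C6, a carbonyl carbon. C6 bears a doubly bonded oxygen, which has no label, and the ring. The ring is a pyridine ring of six atoms, five carbons and one nitrogen, and it is joined to C6 through the carbon across from the ring nitrogen.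

The acyl unit, which is C6 with its oxygen and the pyridine ring, passes from O4 to N3 as a whole. C6 has three neighbours on both sides of the arrow, with N3 in the place of O4. The methyl group stays on N3 and the hydrogen stays on C9, and reactant and product are isomers.

The product `C[N:3]([CH:9]=[O:4])[C:6](=O)c1ccncc1` is an imide: N3 now bears three carbons, namely the methyl carbon, C9 and C6, and C9, with its hydrogen and O4, is a formyl group.

Geometries from B3LYP-D3(BJ)/def2-SVP; on them electronic energies in the gas phase, barriers from the reactant at its lowest located minimum.

From B3LYP-D3(BJ)/def2-SVP to B3LYP-D3(BJ)/def2-TZVP this step's barrier goes from 22.0 kcal/mol to 21.5 kcal/mol: by -0.5 kcal/mol.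

For that change the class's median is -0.1 kcal/mol over 96 steps computed alike; eight of ten lie between -0.6 kcal/mol and +0.5 kcal/mol; this step lies inside that span.

The class's median move, -0.1 kcal/mol, is small: what counts on a next step of this class computed alike is the allowance: the barrier at B3LYP-D3(BJ)/def2-SVP with the median added came within 0.6 kcal/mol of the barrier at B3LYP-D3(BJ)/def2-TZVP in eight of ten or more of these steps.

For this step too the sum came within the allowance: 21.9 kcal/mol, 0.4 kcal/mol from its barrier at B3LYP-D3(BJ)/def2-TZVP; with nothing added the two barriers lie 0.5 kcal/mol apart; this step is itself among the 96 steps counted.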